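I start with the bonds in `C[C:1](C)=[S+:6][O-:5].COC(OC)[C:2]#[C:9]C>>COC(OC)[C:2]1=[C:9](C)[C:1](C)(C)[S:6][O:5]1`. C1-C9 forms. O5-C2 forms. C1-S6 drops to a single bond. C9-C2 goes from a triple bond to a double bond.

Now I read the atoms around those bonds. In the left-hand molecule, S6 is bonded to C1 and O5. S6 bears a formal positive charge and O5 a formal negative charge. C1 carries two methyl groups. C9 carries one methyl group. C2 carries a carbon with two methoxy groups. C1 bonds to C9 and O5 bonds to C2, so a ring closes. I walk around it: C1, S6, O5, C2, C9. I count five atoms.

As drawn, from left to right, this step is a 1,3-dipolar cycloaddition of a sulfine (a thiocarbonyl oxide) to an alkyne.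

Three things are open. How high is the saddle point above the two molecules? Which number do I mean when I say the barrier? Where does the step end?

I need a reference before any number. What follows is electronic energy at ωB97M-V/def2-TZVP on geometries from B3LYP-D3(BJ)/def2-SVP in the gas phase wherever nothing else is named, with each barrier counted from the separated molecules. The calculation gives the step a barrier in electronic energy above the separated molecules at ωB97M-V/def2-TZVP//B3LYP-D3(BJ)/def2-SVP in the gas phase that comes to 25.1 kcal/mol. I take that as my starting line and walk through the kinds of energy, one at a time.

Zero-point energy is the next term. Going from electronic energy to electronic energy with zero-point energy at B3LYP-D3(BJ)/def2-SVP in the gas phase raises the barrier, counted from the separated molecules, by 1.1 kcal/mol. I write down a barrier in electronic energy with zero-point energy above the separated molecules at ωB97M-V/def2-TZVP//B3LYP-D3(BJ)/def2-SVP in the gas phase that comes to 26.2 kcal/mol.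

Thermal terms come next, and enthalpy is the stop. Going from electronic energy to enthalpy at B3LYP-D3(BJ)/def2-SVP in the gas phase moves the barrier, counted from the separated molecules, by 0.5 kcal/mol, which counts as about the same. My list now holds a barrier in enthalpy above the separated molecules at ωB97M-V/def2-TZVP//B3LYP-D3(BJ)/def2-SVP in the gas phase that comes to 25.5 kcal/mol.

The free energy of activation is the difference in Gibbs energy between the saddle point and the separated molecules at a given temperature and standard state. Going from electronic energy to free energy (harmonic, 1 atm) at B3LYP-D3(BJ)/def2-SVP in the gas phase raises the barrier, counted from the separated molecules, by 15.0 kcal/mol. The saddle point now carries a barrier in free energy (harmonic, 1 atm) above the separated molecules at ωB97M-V/def2-TZVP//B3LYP-D3(BJ)/def2-SVP in the gas phase that comes to 40.1 kcal/mol.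

The next choice is the treatment of the low modes. Going from electronic energy to free energy (low modes after Grimme, 1 atm) at B3LYP-D3(BJ)/def2-SVP in the gas phase raises the barrier, counted from the separated molecules, by 15.4 kcal/mol. My entry is a barrier in free energy (low modes after Grimme, 1 atm) above the separated molecules at ωB97M-V/def2-TZVP//B3LYP-D3(BJ)/def2-SVP in the gas phase that comes to 40.5 kcal/mol.

One setting remains, the standard state. Going from electronic energy to free energy (harmonic, 1 M) at B3LYP-D3(BJ)/def2-SVP in the gas phase raises the barrier, counted from the separated molecules, by 13.1 kcal/mol. I note a barrier in free energy (harmonic, 1 M) above the separated molecules at ωB97M-V/def2-TZVP//B3LYP-D3(BJ)/def2-SVP in the gas phase that comes to 38.2 kcal/mol. Going from electronic energy to free energy (low modes after Grimme, 1 M) at B3LYP-D3(BJ)/def2-SVP in the gas phase raises the barrier, counted from the separated molecules, by 13.5 kcal/mol. My last entry is a barrier in free energy (low modes after Grimme, 1 M) above the separated molecules at ωB97M-V/def2-TZVP//B3LYP-D3(BJ)/def2-SVP in the gas phase that comes to 38.6 kcal/mol.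

All of these belong to one saddle point. When I quote the barrier, I name its kind.

Where does the step lead? It ends at `COC(OC)C1=C(C)C(C)(C)SO1`, the ring I counted. The step shows a -40.8 kcal/mol reaction energy in electronic energy between the minima at the two ends of the path at ωB97M-V/def2-TZVP//B3LYP-D3(BJ)/def2-SVP in the gas phase. The path shows a -48.1 kcal/mol reaction energy in electronic energy between the minima at the two ends of the path at B3LYP-D3(BJ)/def2-SVP in the gas phase.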